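Two bonds have to be made in `[CH2:5]=[N+:9]=[N-:7].Fc1ccc([C:3]#[CH:4])cc1>>Fc1ccc([C:3]2=[CH:4][N:7]=[N:9][CH2:5]2)cc1`: C5-C3 and N7-C4. Nothing is broken outright as drawn. C5-N9 drops to a single bond, and C3-C4 drops to a double bond. Read off the drawing, C3, C4, N7, N9 and C5 end up in one ring of five atoms in the product, and the fluorine-bearing benzene ring stands on C3. The step drawn here, read from left to right, is a 1,3-dipolar cycloaddition of a diazo compound to an alkyne.

On which structures do the energies of this step rest? The saddle point and the minima on both sides were optimised at B3LYP-D3(BJ)/def2-SVP. At the saddle point the reacting atoms form a ring of five atoms. Every other level named below is a single point on those geometries.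

Three questions are open. How far does the barrier shift from one level to the next, how high is it at each level, and what reaction energy belongs to each? A convention comes ahead of any number: the level is B3LYP-D3(BJ)/def2-SVP in the gas phase, the energies are given in electronic energy and a barrier is counted from the separated molecules, unless something else is named.

Take the shifts in turn, with the geometry's own level as the starting point. What does B3LYP/def2-SVP do to the barrier? With B3LYP-D3(BJ)/def2-SVP as the reference, B3LYP/def2-SVP//B3LYP-D3(BJ)/def2-SVP gives a barrier, counted from the separated molecules, that is 5.6 kcal/mol higher, in electronic energy in the gas phase.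

What does a move to the other basis set, B3LYP-D3(BJ)/def2-TZVP, do? With B3LYP-D3(BJ)/def2-SVP as the reference, B3LYP-D3(BJ)/def2-TZVP//B3LYP-D3(BJ)/def2-SVP gives a barrier, counted from the separated molecules, that is 2.0 kcal/mol higher, in electronic energy in the gas phase.

And M06-2X/def2-TZVP, which has another name in front of that same basis set? With B3LYP-D3(BJ)/def2-SVP as the reference, M06-2X/def2-TZVP//B3LYP-D3(BJ)/def2-SVP gives a barrier, counted from the separated molecules, that is 4.4 kcal/mol higher, in electronic energy in the gas phase.

What remains for ωB97X-D/def2-SVP? With B3LYP-D3(BJ)/def2-SVP as the reference, ωB97X-D/def2-SVP//B3LYP-D3(BJ)/def2-SVP gives a barrier, counted from the separated molecules, that is 2.6 kcal/mol higher, in electronic energy in the gas phase.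

With the shifts told, how high is the barrier itself at each level? On the geometries optimised at B3LYP-D3(BJ)/def2-SVP, the saddle point's and those of the minima on both sides, the barrier in electronic energy above the separated molecules in the gas phase comes to 15.1 kcal/mol at B3LYP-D3(BJ)/def2-SVP, 20.7 kcal/mol at B3LYP/def2-SVP, 17.1 kcal/mol at B3LYP-D3(BJ)/def2-TZVP, 19.5 kcal/mol at M06-2X/def2-TZVP, 14.1 kcal/mol at PBE0-D3(BJ)/def2-SVP and 17.7 kcal/mol at ωB97X-D/def2-SVP.

What reaction energy goes with each level, between the two reactants on the left and the product on the right? The geometry's own level has a -54.9 kcal/mol reaction energy between the separate, relaxed molecules of the two sides, in electronic energy at B3LYP-D3(BJ)/def2-SVP in the gas phase. Then comes a -49.4 kcal/mol reaction energy between the separate, relaxed molecules of the two sides, in electronic energy at B3LYP/def2-SVP//B3LYP-D3(BJ)/def2-SVP in the gas phase. Next stands a -50.0 kcal/mol reaction energy between the separate, relaxed molecules of the two sides, in electronic energy at B3LYP-D3(BJ)/def2-TZVP//B3LYP-D3(BJ)/def2-SVP in the gas phase. The calculation continues with a -52.2 kcal/mol reaction energy between the separate, relaxed molecules of the two sides, in electronic energy at M06-2X/def2-TZVP//B3LYP-D3(BJ)/def2-SVP in the gas phase. After that stands a -63.8 kcal/mol reaction energy between the separate, relaxed molecules of the two sides, in electronic energy at PBE0-D3(BJ)/def2-SVP//B3LYP-D3(BJ)/def2-SVP in the gas phase. The remaining entry is a -60.3 kcal/mol reaction energy between the separate, relaxed molecules of the two sides, in electronic energy at ωB97X-D/def2-SVP//B3LYP-D3(BJ)/def2-SVP in the gas phase.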